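The groups at the reacting atoms can be read from the reaction as drawn: `N#Cc1cccc(-c2ccccc2[C:2]2=[CH:7][C:5](=[O:6])[C:8](=[O:1])[O:10]2)c1>>N#Cc1cccc(-c2ccccc2[C:2]([CH:7]=[C:5]=[O:6])=[O:10])c1.[C-:8]#[O+:1]`. As drawn, from left to right, this step is a loss of carbon monoxide from a furan-2,3-dione to an alpha-oxoketene.

The reactant holds a five-membered ring made of C2, C7, C5, C8 and O10, in which the ring oxygen O10 links C2 to C8. C2 bears the one aryl substituent of this ring, a benzene ring with a second benzene ring on the ortho position next to the point of attachment. That outer ring carries a cyano group meta to the link between the two benzene rings. Neither the outer ring nor its cyano group stands on a reacting atom. C7 bears one hydrogen and is joined to C2 by the carbon-carbon double bond of the ring. C5 and C8 are neighbouring carbonyl carbons: C5 carries O6, and C8 carries O1. Beyond O1, the atom C8 has only its two ring neighbours, C5 and O10.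

Two bonds break, O10-C8 and C8-C5, and both belong to C8, so the ring opens and C8 departs with O1. As drawn, that departing unit is carbon monoxide, with a triple bond between C8 and O1, a formal negative charge on C8 and a formal positive charge on O1. In the same step, O10-C2 rises to a double bond, C7-C2 drops to a single bond, and C5-C7 rises to a double bond. The open-chain product has a new ketone at C2, which keeps its aryl group, and a new ketene unit in which C7, bearing its hydrogen, is double-bonded to C5, and C5 carries O6.

On geometries from B3LYP-D3(BJ)/def2-SVP throughout: electronic energies in the gas phase, with barriers from the reactant at its lowest located minimum. 28.6 kcal/mol at B3LYP-D3(BJ)/def2-SVP, 27.9 kcal/mol at ωB97M-V/def2-TZVP: this step's barrier moves by -0.7 kcal/mol between the two. In its class, 219 steps computed alike, the same change comes to -0.5 kcal/mol in the median and to between -2.4 kcal/mol and +0.3 kcal/mol in eight of ten: this step lies inside that span. A small median move, -0.5 kcal/mol: on a next step of this class computed alike allow for 1.9 kcal/mol around the barrier at B3LYP-D3(BJ)/def2-SVP with the median added: so near the sum came to the barrier at ωB97M-V/def2-TZVP in eight of ten or more of these steps. This step's own sum, 28.1 kcal/mol, misses its barrier at ωB97M-V/def2-TZVP by 0.2 kcal/mol: within the allowance.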